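`C[N:9]=[CH2:3].N/[CH:8]=[CH:5]\[CH3:6]`

Let us start with the bonds. C3-C8 forms, N9-H6 forms, and C6-H6 breaks. Between them, C8-C5 drops to a single bond, C6-C5 rises to a double bond, and C3-N9 drops to a single bond.

The two molecules on the board are `C=NC` and `C/C=C\N`, and with labels the whole step reads `C[N:9]=[CH2:3].N/[CH:8]=[CH:5]\[CH3:6]>>C[NH:9][CH2:3][CH:8](N)[CH:5]=[CH2:6]`. We follow the atoms round. H6 sits on the methyl carbon C6, which is joined to C5, and C5 is joined to C8, the carbon that bears the amino group. On the other molecule, C3 is the methylene end and N9 carries a methyl group. C8 bonds to C3 while H6 travels from C6 to N9, so at the saddle point the reacting atoms form a ring of six atoms. The product `[CH2:6]=[CH:5][CH:8](N)[CH2:3][NH:9]C` keeps the amino group on C8 and has a vinyl end at C5 and C6.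

The geometries, the saddle point's and those of the minima on both sides, come from B3LYP-D3(BJ)/def2-SVP, and every other level is a single point on them. What we leave open on the board are two questions. How high is the barrier at each level? How much does the number move when we change the level?

One convention before any energy: barriers are counted from the separated molecules; unless something else is named they are given in electronic energy, in the gas phase, at B3LYP-D3(BJ)/def2-SVP.

As the calculation gives it, on the geometries optimised at B3LYP-D3(BJ)/def2-SVP, the saddle point's and those of the minima on both sides, the barrier in electronic energy above the separated molecules in the gas phase comes to 34.2 kcal/mol at B3LYP/def2-SVP, 35.6 kcal/mol at ωB97M-V/def2-TZVP and 26.7 kcal/mol at B3LYP-D3(BJ)/def2-SVP.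

Now the shifts against the level of the geometries, the same functional coming up ahead of the other one. The calculation finds that going from B3LYP-D3(BJ)/def2-SVP to B3LYP/def2-SVP//B3LYP-D3(BJ)/def2-SVP, in electronic energy in the gas phase, raises the barrier, counted from the separated molecules, by 7.6 kcal/mol.

For the other functional it finds that going from B3LYP-D3(BJ)/def2-SVP to ωB97M-V/def2-TZVP//B3LYP-D3(BJ)/def2-SVP, in electronic energy in the gas phase, raises the barrier, counted from the separated molecules, by 8.9 kcal/mol.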